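What is actually drawn? The step reads `CCC(=O)/[CH:1]=[CH:9]/C.C[C:3](=[O:8])[O:10][OH:4]>>CCC(=O)[C@@H:1]1[C@@H:9](C)[O:4]1.C[C:3]([OH:8])=[O:10]`. C1 bears a ketone carbonyl group with an ethyl group on its far side, and C9 bears a methyl group. In the peracid, O4 carries H4 and is joined to O10. O10 stands on C3, which also holds the double-bonded O8 and a methyl group. As drawn, from left to right, this step is an epoxidation of an alkene by a peracid (the Prilezhaev reaction).

Which bonds have to change? C9-O4, C1-O4 and H4-O8 form, while O4-H4 and O4-O10 break. C9-C1 drops to a single bond, O10-C3 rises to a double bond and C3-O8 drops to a single bond. The saddle point in question is s-trans: the oxygen of the non-reacting carbonyl group on C1 lies on the side of its bond to C1 away from the double bond C9-C1.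

How hard should this be? The forecaster reasoned that electrons pass from the double bond into the antibonding orbital of the weak O4-O10 bond. It reasoned that a double bond conjugated to a ketone should react more slowly than a plain dialkyl alkene. The methyl group on C9 should give back some donation, but the forecaster judged that the acyl group on C1 would raise the barrier overall. And what should the step release? The forecaster reasoned that the weak O4-O10 bond and the double bond would give way to two strong carbon-oxygen bonds and a strong hydroxyl bond. It expected a strongly downhill step, and it judged the lost conjugation to be a minor correction.

What must be fixed before any energy means anything? Unless something else is named, barriers are counted from the separated molecules and given in electronic energy, in the gas phase, at ωB97M-V/def2-TZVP//B3LYP-D3(BJ)/def2-SVP. The calculation finds a barrier of 25.4 kcal/mol at ωB97M-V/def2-TZVP//B3LYP-D3(BJ)/def2-SVP in the gas phase, in electronic energy, above the separated molecules. The blind forecast of 22.0 kcal/mol for the barrier in electronic energy above the separated molecules at ωB97M-V/def2-TZVP//B3LYP-D3(BJ)/def2-SVP in the gas phase turned out 3.4 kcal/mol too low.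

Is that count tied to its starting point? The two partners also form a complex, and from that minimum the saddle point stands at a barrier of 29.3 kcal/mol at ωB97M-V/def2-TZVP//B3LYP-D3(BJ)/def2-SVP in the gas phase, in electronic energy, above the complex of the two partners. How far apart do the two zeros lie at the level of the geometries? Counted from the complex of the two partners the barrier in electronic energy at B3LYP-D3(BJ)/def2-SVP in the gas phase is 5.8 kcal/mol higher than counted from the separated molecules. One caution: in a basis of this size each partner borrows the other's basis functions once the two are close, which lowers the complex and the transition state by a few kcal/mol against the separated molecules (basis-set superposition).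

What happens if the structures stay and the method changes? One set of structures, the saddle point and the minima on both sides as optimised at B3LYP-D3(BJ)/def2-SVP, gives a barrier in electronic energy above the separated molecules in the gas phase of 13.5 kcal/mol at B3LYP-D3(BJ)/def2-SVP, 15.2 kcal/mol at B3LYP-D3(BJ)/def2-TZVP, 18.6 kcal/mol at PBE0-D3(BJ)/def2-TZVP, 25.2 kcal/mol at ωB97X-D/def2-TZVP and 25.4 kcal/mol at ωB97M-V/def2-TZVP. Against the level of the geometries, going from B3LYP-D3(BJ)/def2-SVP to B3LYP-D3(BJ)/def2-TZVP//B3LYP-D3(BJ)/def2-SVP, in electronic energy in the gas phase, raises the barrier, counted from the separated molecules, by 1.7 kcal/mol, and going from B3LYP-D3(BJ)/def2-SVP to PBE0-D3(BJ)/def2-TZVP//B3LYP-D3(BJ)/def2-SVP, in electronic energy in the gas phase, raises the barrier, counted from the separated molecules, by 5.1 kcal/mol. Likewise, going from B3LYP-D3(BJ)/def2-SVP to ωB97X-D/def2-TZVP//B3LYP-D3(BJ)/def2-SVP, in electronic energy in the gas phase, raises the barrier, counted from the separated molecules, by 11.7 kcal/mol.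

Where does the step lead? The two sides differ by a reaction energy of -49.2 kcal/mol at ωB97M-V/def2-TZVP//B3LYP-D3(BJ)/def2-SVP in the gas phase, in electronic energy, between the separate, relaxed molecules of the two sides. The blind forecast of -55.0 kcal/mol for the reaction energy in electronic energy between the separate, relaxed molecules of the two sides at ωB97M-V/def2-TZVP//B3LYP-D3(BJ)/def2-SVP in the gas phase turned out 5.8 kcal/mol too low. The path shows a reaction energy of -53.5 kcal/mol at ωB97M-V/def2-TZVP//B3LYP-D3(BJ)/def2-SVP in the gas phase, in electronic energy, between the minima at the two ends of the path. The same path carries a reaction energy of -52.6 kcal/mol at B3LYP-D3(BJ)/def2-SVP in the gas phase, in electronic energy, between the minima at the two ends of the path.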